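Which bonds change in `FC(F)(F)[CH2:4][C:7][Cl:6]>>FC(F)(F)/[CH:4]=[CH:7]/[Cl:6]`, and how high is the barrier of this step?

On the left, C4 carries a trifluoromethyl group, the hydrogen H4, a second hydrogen and C7. Its neighbour C7 carries two substituents, C4 and the chlorine Cl6, and nothing else. C7 is thus a carbene carbon with two bonds, where C4 has four. Neither atom bears a formal charge.

On the right stands an alkene, with C4 and C7 joined by a double bond. C4 carries the trifluoromethyl group and one hydrogen, and C7 carries Cl6 and the former H4. Again no atom bears a formal charge.

Set the two drawings side by side and the carbon skeleton is the same. The trifluoromethyl group stays on C4, and its three fluorines stay on their own carbon, which takes no part in the bond changes. The chlorine stays on C7, and the second hydrogen stays on C4. The one atom that changes its place is H4, which passes from C4 to the neighbouring carbon. The step is a hydrogen shift between two adjacent carbons.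

Now the bonds. The H4-C4 bond breaks and the H4-C7 bond forms in the same step, and the C4-C7 bond rises to a double bond. Counting bonds at each carbon closes the account. C4 gives up H4 and takes a second bond to C7, which leaves it with four. C7 takes H4 and the same second bond to C4, which brings it from two bonds to four.

What remains is the height of the barrier on the path from the left structure to the right one.

Energies are electronic, at B3LYP-D3(BJ)/def2-SVP; the barrier is counted from the minimum at the reactant end of the path; each number in a solvent rests on single points at the gas-phase geometries and is set against the gas phase; 0.5 kcal/mol or less counts as about the same. The calculation gives a barrier of 15.7 kcal/mol in the gas phase for the shift of H4 from C4 to C7. In the conductor-like model acetonitrile lowers the barrier by 0.2 kcal/mol and toluene lowers it by 0.1 kcal/mol: both count as about the same as in the gas phase. In SMD acetonitrile lowers the barrier by 1.0 kcal/mol and toluene lowers it by 0.5 kcal/mol: the second counts as about the same as in the gas phase. Between the conductor-like model and SMD the barrier differs most for acetonitrile: by 0.8 kcal/mol, SMD's being the lower. By charge is meant the IAO charge. The named atoms as drawn are C4, the carbon bearing the trifluoromethyl group, C7, the carbon bearing the chlorine, the shifting hydrogen H4 and the chlorine Cl6; at them the H4-C4 bond breaks, the H4-C7 bond forms and the C4-C7 bond rises to a double bond. At the transition state the named atoms bear about as much charge, signs aside, as at the reactant end of the path. Take 100 steps computed alike whose named atoms bear about as much charge, signs aside, at the transition state: acetonitrile in the conductor-like model lowers the barrier in 46 of them, leaves it about the same in 36 and raises it in 18; this step is among the 36 with about the same barrier; in SMD acetonitrile lowers this step's barrier.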